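`[Pd+:6]<-1<-2([c:2]3cc(c4N[C@@H](NS(=O)(c4c3)=O)C)-c3cccc(N)c3)(<-[CH2:3]=[CH2:5]1)<-[P:1](C(C)C)(CC[P:4]2(C(C)C)C(C)C)C(C)C`

A: Next to Pd6 sit the aryl carbon C2, the ethene carbons C3 and C5, and the phosphorus atoms P1 and P4: `[Pd+:6]<-1<-2([c:2]3cc(c4N[C@@H](NS(=O)(c4c3)=O)C)-c3cccc(N)c3)(<-[CH2:3]=[CH2:5]1)<-[P:1](C(C)C)(CC[P:4]2(C(C)C)C(C)C)C(C)C>>[Pd+:6]1<-2(<-[c:2]3([CH2:5][CH2:3]1)cc(-c1cccc(c1)N)c1c(c3)S(N[C@@H](C)N1)(=O)=O)<-[P:1](CC[P:4]2(C(C)C)C(C)C)(C(C)C)C(C)C`

B: The ligands on Pd6 at the start include bis(diisopropylphosphino)ethane. The aryl ring carries an aminophenyl group and shares an edge with a ring that holds a sulfonyl group, and between its nitrogen atoms a carbon bearing a methyl group.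

A: What happens here is the shift of an aryl carbon from cationic palladium to a bound alkene. Which atoms move?

B: In the drawing C2-C5 forms while Pd6-C5 breaks and Pd6-C2 loosens. In the final drawing a chain runs from C2 through C5 and C3 to Pd6.

A: Behind both energies and geometries stands the neural network potential OrbMol v2. What does the drawing leave open about the alkene?

B: At the start the alkene already lies in the plane of the other ligands, and the cost of turning it from an upright form is not counted.

A: And which groups stand across the metal from each other?

B: At the start C2 stands across Pd6 from P4, at the end C3 from P1, and no rearranged form was calculated.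

A: What becomes of C2 once the new bond exists?

B: At the end C2 still fills a site on Pd6, and the drawing gives this looser hold as an arrow.

A: What about the charge?

B: The whole is a singly charged cation, treated without a counterion.

A: Now the shape at the three points. How does the new bond form?

B: C2-C5 goes from 2.68 Å through 2.04 Å at the saddle to 1.52 Å.

A: And the old alkene bond?

B: C3-C5 reads 1.42 Å in the transition structure, against 1.36 Å at the start and 1.52 Å at the end.

A: What do the carbons on the metal do?

B: At the start Pd6-C2 is 2.07 Å, at the saddle point 2.14 Å. Pd6-C5 is 2.32 Å at the start, 2.33 Å in the transition structure and 2.68 Å at the end. At the saddle point Pd6-C3 is 2.13 Å, at the end 2.06 Å.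

A: And the phosphorus atoms?

B: Pd6-P4 is 2.37 Å at the start, 2.30 Å at the transition state and 2.24 Å at the end. Pd6-P1 passes from 2.28 Å through 2.31 Å at the saddle to 2.39 Å.

A: Does the angle at the metal tell us anything?

B: The angle C2-Pd6-C3 is 109° at the start and 90° at the saddle point.

A: OrbMol v2 imitates ωB97M-V/def2-TZVPD; a small network trained at that level on similar steps corrected the electronic energies. What about the energies?

B: Gas-phase electronic energy is meant, measured from the starting minimum. The step has an activation barrier of 7.7 kcal/mol.

A: The path was followed from a single starting conformer. And the final form?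

B: Counted from the start, the final form is 18.9 kcal/mol lower, which leaves 26.6 kcal/mol for the reverse step.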